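Student: When I quote a barrier for the loss of ethene from `[CH3:4][CH2:8][NH:1][CH:3]=[O:2]`, how far does the number depend on the level at which it is taken?

Tutor: Let us begin with the ring in which the bonds change. At the saddle point the reacting atoms form a ring of six: H4, C4, C8, N1, C3 and O2. You can trace it in the labelled structure `[CH3:4][CH2:8][NH:1][CH:3]=[O:2]`. The ethyl group hangs on N1 through C8, and its outer carbon C4 carries H4. On the other side of N1 stands the formyl carbon C3 with its oxygen O2.

Now read what has to happen to reach `[CH2:4]=[CH2:8]` and `[H]/[N:1]=[CH:3]/[OH:2]`. O2-H4 forms. C4-H4 breaks, and C8-N1 breaks. C4-C8 rises to a double bond, which gives the ethene. N1-C3 rises to a double bond, and C3-O2 drops to a single bond, which leaves the other fragment with a hydroxyl group on C3. All six changes belong to the same step.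

Two questions are open. How high is the saddle point above the amide? And how does the answer differ from one level to another? The saddle point and the minima on both sides of it were optimised once, and every other level is a single point on those structures.

A word on conventions: barriers are counted from the minimum at the reactant end of the path; unless something else is named they are given in electronic energy, in the gas phase, at B3LYP-D3(BJ)/def2-SVP. At the geometry's own level the calculation finds a 61.9 kcal/mol barrier in electronic energy above the minimum at the reactant end of the path at B3LYP-D3(BJ)/def2-SVP in the gas phase. The products are reached with a reaction energy of 34.3 kcal/mol in electronic energy between the minima at the two ends of the path at B3LYP-D3(BJ)/def2-SVP in the gas phase.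

Take next the level whose name lacks only the dispersion term. It yields a 62.5 kcal/mol barrier in electronic energy above the minimum at the reactant end of the path at B3LYP/def2-SVP//B3LYP-D3(BJ)/def2-SVP in the gas phase. Set against the geometry's own level, going from B3LYP-D3(BJ)/def2-SVP to B3LYP/def2-SVP//B3LYP-D3(BJ)/def2-SVP, in electronic energy in the gas phase, moves the barrier, counted from the minimum at the reactant end of the path, by 0.6 kcal/mol, which counts as about the same. For the products, the single points give a reaction energy of 33.6 kcal/mol in electronic energy between the minima at the two ends of the path at B3LYP/def2-SVP//B3LYP-D3(BJ)/def2-SVP in the gas phase.

The remaining level differs in both parts of its name. Here the amide faces a 64.3 kcal/mol barrier in electronic energy above the minimum at the reactant end of the path at M06-2X/def2-TZVP//B3LYP-D3(BJ)/def2-SVP in the gas phase, and the two ends of the path are separated by a reaction energy of 30.5 kcal/mol in electronic energy between the minima at the two ends of the path at M06-2X/def2-TZVP//B3LYP-D3(BJ)/def2-SVP in the gas phase. As for the shift in the barrier, going from B3LYP-D3(BJ)/def2-SVP to M06-2X/def2-TZVP//B3LYP-D3(BJ)/def2-SVP, in electronic energy in the gas phase, raises the barrier, counted from the minimum at the reactant end of the path, by 2.4 kcal/mol.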